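`F[C:5]F.c1cc([C:4]2=[CH:7]CCC2)co1`

Which bonds have to be made and broken among C5, C4 and C7 in `F[C:5]F.c1cc([C:4]2=[CH:7]CCC2)co1>>F[C:5]1(F)[C@H:7]2CCC[C@@:4]12c1ccoc1`?

As drawn, from left to right, this step is an addition of a singlet carbene to an alkene (cyclopropanation).

Which bonds change? Two bonds are new on the product side: C5-C7 forms and C5-C4 forms. C4-C7 drops to a single bond. No bond between these three atoms is gone.

What are the two molecules on the left? One is difluorocarbene: C5 carries two fluorine atoms and has two bonds. The other is a cyclopentene, a five-membered carbon ring with its double bond between C4 and C7.

What sits at C4 and C7? C4 bears a furan ring, joined through a furan carbon next but one to the ring oxygen, and it has no hydrogen. C7 bears one hydrogen. Each of the two is also bonded to a methylene group of the five-membered ring.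

What is the molecule on the right? It is a single molecule with a three-membered ring of C5, C4 and C7, which shares the C4-C7 edge with the five-membered ring. C5 carries two fluorine atoms. C4 now has four carbon neighbours, and the drawing gives C4 and C7 each a defined configuration.

Reaction energies are differences between the separate, relaxed molecules of the two sides; the geometries come from B3LYP-D3(BJ)/def2-SVP and stay the same at both levels; the energies are electronic, in the gas phase.

This step's reaction energy is -52.2 kcal/mol at B3LYP-D3(BJ)/def2-SVP and -47.7 kcal/mol at ωB97M-V/def2-TZVP: the reaction energy shifts by +4.5 kcal/mol.

In this class, with 153 steps counted, the shift has its median at +5.1 kcal/mol; +3.3 kcal/mol to +5.7 kcal/mol holds eight of ten; this step is among those counted and lies inside that span.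

For a further step of this class, add 5.1 kcal/mol to the value at B3LYP-D3(BJ)/def2-SVP, and the result estimates that step's reaction energy at ωB97M-V/def2-TZVP, give or take 1.8 kcal/mol, as far as that span reaches from the median; the margin is on the shift between the two levels alone, not on how accurate either level is.

This step by the rule: -52.2 kcal/mol plus 5.1 kcal/mol comes to -47.1 kcal/mol; the value computed at ωB97M-V/def2-TZVP is -47.7 kcal/mol, a gap of 0.6 kcal/mol, inside the margin; if the 5.1 kcal/mol is left out, the gap comes to 4.5 kcal/mol.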